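Question: how far along its path does the saddle point of this step lie, and where does that place the step among others of its class once reaction energy is taken into account?

Answer: at the reactant end of the path, before any bond has started to change, the molecule is `COc1cccc([C:7]#[N+:9][CH-:4][C:8](C)=[CH2:6])c1`. At the other end of the path stands `COc1cccc([C:7]2=[N:9][CH:4]=[C:8](C)[CH2:6]2)c1`. The step drawn here, read from left to right, is a 1,5-electrocyclisation of a C-vinyl nitrile ylide.

Read the reactant along its chain, starting from the aromatic ring. C7 carries that ring and is joined to N9 by a triple bond. N9 bears the formal positive charge and is joined to C4 by a single bond. C4 bears the formal negative charge and one hydrogen, and a single bond joins it to C8. C8 carries a methyl group and is joined by a double bond to C6, a methylene end with two hydrogens. The atoms C7, N9, C4, C8 and C6 therefore make up an open chain, with C7 and C6 as its two termini.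

The groups on this chain are few. The aromatic ring on C7 is a phenyl ring with a methoxy group meta to C7. The methyl group stands on C8, next to the methylene end. N9 has no substituent of its own, only its two neighbours in the chain.

The two drawings then give the bond changes. C7-C6 forms, and it is the one new bond of the step. It joins the two termini of the chain, so a five-membered ring closes through C7, N9, C4, C8 and C6. No bond breaks. In the same step C8-C6 drops to a single bond and C4-C8 rises to a double bond. C7-N9 is drawn triple in the reactant and double in the product. The product is drawn with no formal charges. No hydrogen moves: C4 still has its one and C6 its two, and C6 is now a ring methylene between C7 and C8. The aromatic ring remains on C7 and the methyl group on C8.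

At B3LYP-D3(BJ)/def2-SVP in the gas phase: electronic energies, counted from the minimum at the reactant end of the path; a bond's progress is the share made of its change in Wiberg bond order between the path's two ends. 11.3 kcal/mol up to the saddle point, -44.3 kcal/mol from end to end of the path. At the saddle point C7-C6 measures 2.45 Å (bond order 0.31). The forming bond has come 25% of its way at the saddle point; the 73 steps of its class computed alike show a median of 25%, eight of ten between 24% and 25%: this step lies at the upper edge of that span, within a point of its end. These steps split at their median reaction energy, -42.9 kcal/mol: the more downhill half has its saddle points at a median of 24%, the other half at 25%: within a point of each other: in this class the two halves do not part; this step is of the more downhill half. Over 167 classes computed alike the classes' saddle points lie at a median of 26% in the most downhill third of the classes, by their median reaction energies (-107.9 kcal/mol to -35.0 kcal/mol), of 39% in the middle third and of 51% in the third at the uphill end (-7.8 kcal/mol to +38.4 kcal/mol); this step's class, at -42.9 kcal/mol, stands in the first third; for related steps textbooks know this direction, the more downhill the earlier the saddle point, as the Hammond postulate. In this step's class the bonds have come within one point of the class's median in eight of ten or more of the steps: so much to allow for on a next step of the class. With the geometries unchanged, a better level, ωB97M-V/def2-TZVP, gives this step a reaction energy of -51.6 kcal/mol. At ωB97M-V/def2-TZVP the median reaction energy for this step's class would be about -51 kcal/mol in place of -42.9 kcal/mol.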